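`O=[C:9]=[CH:7]F.C1CC([CH:8]=[O:3])C1>>O=[C:9]1[C@H:7](F)[C@H:8](C2CCC2)[O:3]1`

`O=[C:9]=[CH:7]Cl.C1CC([CH:8]=[O:3])C1>>O=[C:9]1[C@H:7](Cl)[C@H:8](C2CCC2)[O:3]1`

The pair shown is made of two reactions of a single class: from left to right as drawn, a [2+2] cycloaddition of a ketene with a carbonyl compound to a beta-lactone each time.

Both members share one left-hand molecule, the aldehyde `[O:3]=[CH:8]C1CCC1`, whose carbonyl carbon C8 carries a cyclobutyl group and a double bond to O3. Alongside it on the left-hand side stands a ketene: `O=[C:9]=[CH:7]F` in the fluoro member, `O=[C:9]=[CH:7]Cl` in the chloro member. In each ketene C9 carries a doubly bonded oxygen and a double bond to C7, which also bears one hydrogen. The right-hand side of each member is one molecule, a beta-lactone: `O=[C:9]1[O:3][C@@H:8](C2CCC2)[C@H:7]1F` for the fluoro member, `O=[C:9]1[O:3][C@@H:8](C2CCC2)[C@H:7]1Cl` for the chloro member. Each beta-lactone contains a ring of four atoms. Its ring atoms, in sequence, are C7, C8, O3 and C9, and C7 and C8 are drawn as stereocentres. The right-hand side has two bonds that the left-hand side lacks: the new bond C7-C8 and the new bond C9-O3. C7-C9 drops to a single bond, and C8-O3 drops to a single bond. The one group changed from one member to the other is the group on C7: fluoro in the fluoro member, chloro in the chloro member. On both sides it sits directly on C7, an atom whose bonds change: on the left-hand side the end carbon of the ketene, on the right-hand side the ring carbon between C8 and C9.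

A difference of 1.0 kcal/mol or less is too close to call; above that, the lower reaction energy is the more negative or less positive one; the reaction energies compared are electronic ones, from the single level B3LYP-D3(BJ)/def2-SVP; one definition serves both members: right-hand side less left-hand side, taken between the separate, relaxed molecules of the two sides; reactants and products keep their gas-phase structures, and the solvent model is applied to these in a single-point calculation. The fluoro member has a reaction energy of -46.4 kcal/mol in the gas phase, the chloro member one of -39.4 kcal/mol, so that the fluoro member lies 7.0 kcal/mol lower. For the reaction energy in a conductor-like polarizable continuum model of acetonitrile the calculation returns -46.3 kcal/mol for the fluoro member and -39.5 kcal/mol for the chloro member: a difference of 6.8 kcal/mol, and the fluoro member lies lower. Subtracting the fluoro member's reaction energy from the chloro member's gives the energy of a formal exchange: the chloro member's reaction forwards, the fluoro member's backwards. As the medium changes, the fluoro member's reaction energy shifts by +0.1 kcal/mol, the chloro member's by -0.1 kcal/mol; the difference was +7.0 kcal/mol and becomes +6.8 kcal/mol: a change of 0.2 kcal/mol. Within the class (461 counted pairs from 357 reactions), this change of medium shifts a reaction energy by 0.5 kcal/mol and the difference within a pair by 0.3 kcal/mol, median sizes; in eight pairs out of ten the difference changes by at most 0.8 kcal/mol; for the 393 pairs that can be ranked in the gas phase, the ranking in the conductor-like model of acetonitrile is the same in 383, reversed in none and too close to call in 10; this pair was itself counted. Given a further pair from this class, estimate the difference in the conductor-like model of acetonitrile by the one in the gas phase; eight times out of ten the two lie within 0.8 kcal/mol; of the 393 ranked pairs the ranking survives in 383; for a single reaction energy the median shift is 0.5 kcal/mol, above the difference's 0.3 kcal/mol yet under two times that; the 0.8 kcal/mol reflects how the differences scatter, not how accurate the continuum model is. Carried over unchanged, this pair's difference would be off by 0.2 kcal/mol, within the 0.8 kcal/mol allowed; and the fluoro member keeps the lower reaction energy from the gas phase to the conductor-like model of acetonitrile.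

How often such an estimate holds was counted on some computed cases of the class; for further cases it may hold less often.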